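`O=c1o[cH:6][cH:2][c:1](C(F)(F)F)[cH:4]1.FC(F)(F)[C:5]#[CH:7]>>O=C1O[C@H:6]2[CH:2]=[C:1](C(F)(F)F)[C@@H:4]1[C:5](C(F)(F)F)=[CH:7]2`

`C[c:1]1[cH:2][cH:6]oc(=O)[cH:4]1.FC(F)(F)[C:5]#[CH:7]>>C[C:1]1=[CH:2][C@H:6]2OC(=O)[C@@H:4]1[C:5](C(F)(F)F)=[CH:7]2`

Read from left to right, both reactions drawn here are of one class: each is a Diels-Alder reaction of a 2-pyrone with an alkyne.

The alkyne stays the same in the trifluoromethyl member and the methyl member: a terminal alkyne with a trifluoromethyl group on C5 and a hydrogen on C7. The pyrone skeleton stays the same as well: a six-membered ring of five carbons and one oxygen, with the carbonyl carbon between the ring oxygen and C4. Going round from that oxygen, the ring atoms run C6, C2, C1, C4 and back to the carbonyl carbon. The four carbons C4, C1, C2 and C6 are the diene.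

Two bonds form, C4-C5 and C6-C7, and no bond breaks as drawn. C4-C1 and C2-C6 each drop to a single bond. C1-C2 rises to a double bond. C5-C7, the triple bond of the alkyne, is a double bond in the product.

The one change is the group on C1: a trifluoromethyl group in the trifluoromethyl member, a methyl group in the methyl member. C1 forms neither new bond. It is bonded directly to C4, which takes the new bond to C5, and C2 stands between it and C6.

Each product is a bicyclic lactone. C4 and C6 are the bridgeheads, joined by three bridges of two atoms each: C1 and C2, C5 and C7, and the carbonyl carbon with the ring oxygen.

One set of geometries, from the gas phase, serves both media; a barrier means, for both members, the height above the separated molecules; all barriers here are electronic energies from one level, B3LYP-D3(BJ)/def2-SVP; two barriers that lie 1.0 kcal/mol or less apart count as too close to call.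

In the gas phase the calculation gives 15.2 kcal/mol for the trifluoromethyl member and 15.6 kcal/mol for the methyl member; the gap, 0.4 kcal/mol, is too close to call.

In a conductor-like polarizable continuum model of acetonitrile, the trifluoromethyl member has a barrier of 14.9 kcal/mol and the methyl member one of 16.3 kcal/mol: the two lie 1.4 kcal/mol apart, and the trifluoromethyl member has the lower barrier.

From the gas phase to the conductor-like model of acetonitrile the trifluoromethyl member's barrier moves by -0.3 kcal/mol and the methyl member's by +0.7 kcal/mol; the gap, the methyl member's barrier less the trifluoromethyl member's, goes from +0.4 kcal/mol to +1.4 kcal/mol: a move of 1.0 kcal/mol.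

Taking the counted pairs of the class together, 533 pairs of 315 reactions, barriers move by 1.2 kcal/mol in the median, gaps by 0.5 kcal/mol, each taken without its sign; in eight of ten pairs the gap moves by 0.9 kcal/mol at most; where the gap is called in the gas phase, in 344 pairs, the order holds in the conductor-like model of acetonitrile in 308, turns in none and is too close to call in 36; this pair is among those counted.

Turning to a further pair of the class, the estimate of the gap in the conductor-like model of acetonitrile is the gap in the gas phase, to within 0.9 kcal/mol in eight cases of ten; a barrier by itself moves by 1.2 kcal/mol in the median, at least twice as far as a gap (0.5 kcal/mol); these numbers are on the change of medium alone, not on how true the continuum model is.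

This pair's gap moves by 1.0 kcal/mol, beyond the allowance of 0.9 kcal/mol; and an order that cannot be called in the gas phase is called in the conductor-like model of acetonitrile: the lower barrier is the trifluoromethyl member's.

How often such an estimate holds was counted on some computed cases of the class; for further cases it may hold less often.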